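How high is the barrier on this step? I turn to the drawing. The step reads `[Au+:4]<-1(<-[C:1](C)#[C:2]1c1cc(S(Nc2cc3ncsc3cc2)(=O)=O)ccc1[NH2:3])<-[P:5](C(C)(C)C)(C)C(C)(C)C>>[Au:4](<-[P:5](C(C)(C)C)(C)C(C)(C)C)[C:2]1c2c(ccc(S(Nc3ccc4c(ncs4)c3)(=O)=O)c2)[NH2+:3][C:1]=1C`. At the start Au4 carries di-tert-butylmethylphosphine. Au4 also holds the alkyne C1-C2 side-on. C1 carries a methyl group, C2 carries an aryl ring, and N3 is an amino group on the next ring carbon. A sulfonyl group on that ring leads to a nitrogen bearing a benzothiazole. The step is the closure of a five-membered ring by a neighbouring heteroatom on a gold-bound alkyne. In the drawing C1-N3 forms while Au4-C1 breaks. The source of both geometries and energies is OrbMol v2, a neural network potential. The whole is a singly charged cation, treated without a counterion. This is one step of the cycle, from a complex taken as formed. Here is the forecast.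

The forecaster saw the structures, the type of step, the method and a remark on the start, but no number. It reasoned that Au4 had to slip toward C2, the carbon with the aryl ring, to leave C1 electrophilic, and it favoured that slip because C2 gained a strong gold-vinyl bond while C1, with its methyl group, could hold positive character. It took the electron-rich phosphine as a strong donor that weakened activation a little yet stabilised the vinyl gold product, and it placed the bulk of that ligand far from N3, at minor steric cost. It judged the nucleophile weak, with the sulfonamide para to N3 pulling electrons away, and it saw strain in N3 reaching C1 across the rigid ortho framework while the alkyne bent, which pointed to a moderate barrier. It noted that the product was an ammonium rather than a neutral indole, with N3 holding the charge and no base at hand, and it let this charge give back much of what the new sigma bond and the gold-vinyl bond earned, leaving mild exothermicity. With a step near thermoneutral, it placed the saddle central to late.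

Now the calculation. OrbMol v2 approximates ωB97M-V/def2-TZVPD; a small network trained at this level on like steps corrected the electronic energies. Zero-point energy is left out of the electronic energies. Energies are gas-phase electronic energy, measured from the starting minimum, except where stated. I find a climb of 19.4 kcal/mol in electronic energy to the saddle point. A single starting conformer lies behind the barrier. For the barrier in electronic energy the forecast stood at 15.0 kcal/mol, 4.4 kcal/mol too low.

How far is the end from the start? The second minimum sits 1.1 kcal/mol above the first in electronic energy. On the end minus the start in electronic energy the forecaster offered -5.0 kcal/mol, which is 6.1 kcal/mol too low. I note 18.3 kcal/mol in electronic energy for the reverse step. Thermal terms stem from the uncorrected potential. I get 19.3 kcal/mol as the free energy of activation at 298 K and one atmosphere (low modes treated after Grimme). In free energy at 298 K the end lies at 5.0 kcal/mol against the start.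

What does the saddle look like? In the reactant form C2-C1 is 1.22 Å, at the transition state 1.26 Å, in the product form 1.33 Å. In the reactant form the angle Au4-C2-C1 is 76°, at the transition state 113°, in the product form 131°. Au4-C2 runs from 2.29 Å through 2.11 Å at the saddle point to 2.07 Å. Au4-P5 is 2.31 Å in the reactant form, 2.31 Å at the transition state and 2.32 Å in the product form. The angle P5-Au4-C2 passes from 171° at the saddle point to 175° in the product form. Now the ring bond. C1-N3 moves from 2.29 Å at the transition state to 1.53 Å in the product form. For C1-N3 in the transition structure the forecast stood at 2.02 Å, 0.27 Å too short. Last, the bond to the metal. Au4-C1 stands at 2.85 Å in the transition structure, against 2.32 Å in the reactant form and 3.11 Å in the product form. The guess for Au4-C1 at the saddle, 2.62 Å, came out 0.23 Å too short.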